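What is the barrier of this step, and how does its number change with the kind of energy quoted?

The structures are `CS(=O)(=O)[N:2]=[N+:1]=[N-:5].CCOC(=O)[C:9]#[CH:6]>>CCOC(=O)[c:9]1[n:5][n:1][n:2](S(C)(=O)=O)[cH:6]1`: N2 of the azide carries a methylsulfonyl group, N1 is the central nitrogen and N5 is the free end, while C9 of the alkyne carries an ethyl ester group and C6 carries a hydrogen. The step drawn here, read from left to right, is a 1,3-dipolar cycloaddition of an azide to an alkyne. Two bonds form, N2-C6 and N5-C9, and the product has a ring of five atoms.

The forecaster reasoned that the sulfonyl group would withdraw electron density and make the azide a poor donor. The ester should do the same to the alkyne. Two electron-poor partners were expected to have a large frontier-orbital gap in both directions. The forecaster concluded that the transition state would be less stabilized and that the barrier would sit toward the higher side. It reasoned that converting two pi bonds into two sigma bonds and gaining an aromatic ring would make the step strongly exothermic. The forecaster thought that the sulfonyl group would trim this only a little.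

Energies are given in electronic energy at ωB97M-V/def2-TZVP//B3LYP-D3(BJ)/def2-SVP in the gas phase and a barrier is counted from the separated molecules, unless something else is named. At the saddle point the reacting atoms form a ring of five atoms. The calculation finds a barrier that comes to 17.9 kcal/mol above the separated molecules, in electronic energy at ωB97M-V/def2-TZVP//B3LYP-D3(BJ)/def2-SVP in the gas phase. The blind forecast of 23.0 kcal/mol for the barrier in electronic energy above the separated molecules at ωB97M-V/def2-TZVP//B3LYP-D3(BJ)/def2-SVP in the gas phase lies 5.1 kcal/mol over the calculated value.

Zero-point energy brings in a barrier that comes to 18.5 kcal/mol above the separated molecules, in electronic energy with zero-point energy at ωB97M-V/def2-TZVP//B3LYP-D3(BJ)/def2-SVP in the gas phase. Enthalpy yields a barrier that comes to 18.2 kcal/mol above the separated molecules, in enthalpy at ωB97M-V/def2-TZVP//B3LYP-D3(BJ)/def2-SVP in the gas phase. For free energy the calculation has a barrier that comes to 30.7 kcal/mol above the separated molecules, in free energy (harmonic, 1 atm) at ωB97M-V/def2-TZVP//B3LYP-D3(BJ)/def2-SVP in the gas phase. Treating the low modes after Grimme gives a barrier that comes to 32.0 kcal/mol above the separated molecules, in free energy (low modes after Grimme, 1 atm) at ωB97M-V/def2-TZVP//B3LYP-D3(BJ)/def2-SVP in the gas phase.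

The standard state of a free energy for dissolved molecules is a fixed concentration of each species, set in place of a fixed gas pressure. In that state the harmonic treatment gives a barrier that comes to 28.8 kcal/mol above the separated molecules, in free energy (harmonic, 1 M) at ωB97M-V/def2-TZVP//B3LYP-D3(BJ)/def2-SVP in the gas phase. The low-mode treatment in that state gives a barrier that comes to 30.1 kcal/mol above the separated molecules, in free energy (low modes after Grimme, 1 M) at ωB97M-V/def2-TZVP//B3LYP-D3(BJ)/def2-SVP in the gas phase.

The last question is where the step leads: to `CCOC(=O)c1cn(S(C)(=O)=O)nn1`. The step ends with a reaction energy that comes to -65.8 kcal/mol between the minima at the two ends of the path, in electronic energy at ωB97M-V/def2-TZVP//B3LYP-D3(BJ)/def2-SVP in the gas phase. The path also has a reaction energy that comes to -63.8 kcal/mol between the minima at the two ends of the path, in electronic energy at B3LYP-D3(BJ)/def2-SVP in the gas phase. The step likewise has a reaction energy that comes to -70.5 kcal/mol between the separate, relaxed molecules of the two sides, in electronic energy at ωB97M-V/def2-TZVP//B3LYP-D3(BJ)/def2-SVP in the gas phase. The blind forecast of -51.0 kcal/mol for the reaction energy in electronic energy between the separate, relaxed molecules of the two sides at ωB97M-V/def2-TZVP//B3LYP-D3(BJ)/def2-SVP in the gas phase lies 19.5 kcal/mol over the calculated value.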